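Student: How close can somebody come to the transition state of this hydrogen shift with nothing but the drawn structures in hand?

Tutor: Let us begin with what the forecaster could see. It had the reactant `N[c:8]1c(O)[nH][cH:1][cH:5]1` and the product `N[C:8]1=[C-:5][CH2:1]N[C+]1O`, the list of bonds that change, and the name of the method. It had no energy, no length and no bond order from the calculation. Everything it said had to come from the drawings.

Read those drawings yourself. The reactant is a five-membered ring with one ring nitrogen, an amino group on C8 and a hydroxyl group on the carbon between C8 and the ring nitrogen. H5 stands on C5, and C1 is the ring neighbour of C5 on the other side from C8. In the step C5-H5 breaks and C1-H5 forms. C1 then carries two hydrogens, C5 is drawn with a negative formal charge, and the hydroxyl-bearing carbon is drawn with a positive one. The reacting atoms C1, C5 and H5 make up a ring of three atoms at the transition state.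

Now the reasoning toward the guesses. The forecaster pictured the hydrogen bridging the two neighbouring carbons, bonded in part to each. It reasoned that such a shift should be costly because the migrating hydrogen could not keep good overlap with both carbons at once. It expected the cost to be compounded by the loss of the cyclic conjugation of the ring and by the separation of charge. The forecaster thought the heteroatoms next to the cationic carbon would steady the product somewhat, but it still expected the product to lie high above the reactant. From that the forecaster inferred a transition state that should look like the product. It therefore expected the new bond to C1 to be the shorter of the two partial bonds and the old bond to C5 to be the more stretched one.

Then comes what the calculation gives, geometry to begin with. The saddle point shows 1.28 Å for C1-H5 and 1.37 Å for C5-H5 at the transition state. For reference, the path starts with C5-H5 measuring 1.09 Å at the reactant end of the path and it closes with C1-H5 measuring 1.10 Å at the product end of the path. The motion across the saddle point belongs to a single imaginary frequency of 1176i cm-1.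

How far has each bond changed there? A word on terms: by bond order is meant the Wiberg bond order in the IAO basis, by charge the IAO charge, at B3LYP-D3(BJ)/def2-SVP. The calculation finds C1-H5 with a bond order of 0.50 at the transition state and C5-H5 with a bond order of 0.40. Counted as progress, C1-H5 has covered 54% of the way to its product bond order, and C5-H5 has covered 58% of the way to its product bond order. On the pair as a whole, the two forming and breaking bonds have made 56% of their change in bond order on average. The calculation also gives a synchronicity of 0.96 at the transition state, and along the path the bonds change in one stage. The charge on the moving hydrogen goes from 0.14 e on H5 at the reactant end of the path to 0.21 e on H5 at the transition state. The carbon it leaves goes from -0.23 e on C5 at the reactant end of the path to -0.37 e on C5 at the transition state.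

Now the energies, and their convention: the level is ωB97M-V/def2-TZVP//B3LYP-D3(BJ)/def2-SVP in the gas phase and the energies are given in electronic energy, unless something else is named; a barrier is counted from the minimum at the reactant end of the path. The calculation gives a 64.4 kcal/mol barrier in electronic energy above the minimum at the reactant end of the path at ωB97M-V/def2-TZVP//B3LYP-D3(BJ)/def2-SVP in the gas phase. For the step as a whole it gives a reaction energy of 45.2 kcal/mol in electronic energy between the minima at the two ends of the path at ωB97M-V/def2-TZVP//B3LYP-D3(BJ)/def2-SVP in the gas phase.

With that we can go through the guesses one at a time. On the forming bond: the blind forecast of 1.30 Å for C1-H5 at the transition state came out 0.02 Å too long, which counts as a hit. On the breaking bond: the forecast of 1.45 Å for C5-H5 came out 0.08 Å too long, which counts as a hit. On the place of the saddle point along the path: the blind forecast that the transition state would be late does not hold: this is a central transition state. On the height of the climb: the blind forecast of 75.0 kcal/mol for the barrier in electronic energy above the minimum at the reactant end of the path at ωB97M-V/def2-TZVP//B3LYP-D3(BJ)/def2-SVP in the gas phase came out 10.6 kcal/mol too high.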